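What barrier does the methyl radical meet in `c1cc(ccc1O)C(=O)OC[C@@H]1[C@H](C[c:9]2[cH:3][c:1](OC)c(O)cc2)CO[C@H]1c1cc(c(O)cc1)OC.[CH3:4]>>O(C[C@@H]1[C@@H](CO[C@H]1c1cc(OC)c(O)cc1)C[C:9]1[C@H:3]([CH3:4])[C:1](=C(C=C1)O)OC)C(=O)c1ccc(O)cc1`, and how long is the new bond at the saddle point?

On seeing these structures, the forecaster thought that the ring would pay a price in stabilisation for this addition. It reasoned that the new sigma bond would more than repay that price. It expected an early transition state for such a step.

Now look at the drawing with me. C3 is an unsubstituted ring carbon, flanked by C1, which bears the methoxy group, and C9, which bears the side chain. The bond C3-C4 forms, and in the drawn product C3-C9 and C1-C3 each drop to a single bond. The change drawn is an addition of a small carbon radical to a carbon of a six-membered aromatic ring.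

Take the length of the new bond in the forecast. The forecaster reasoned that an early transition state should have a long C3-C4 distance.

Take the height next. The forecaster reasoned from the barrier it assumed for methyl adding to simple aromatic rings. It thought that the methyl radical was close to neutral in polarity, so the electron-rich ring should neither speed nor slow the attack much. It argued that dispersion attraction from the large substrate should lower the barrier a little. It expected the substituents on C1 and C9 to add a small penalty against that. The forecaster concluded that the barrier would come out a little under its yardstick.

Now we can open the calculation. Values are gas-phase electronic energy, counted from the isolated molecules. OrbMol v2 (a neural network potential) gave the energies and coordinates.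

Your first question concerns the height of the step. The methyl radical meets an 8.9 kcal/mol barrier. The blind forecast of 8.5 kcal/mol for the barrier was 0.4 kcal/mol too low. The path was traced from one initial conformer.

Let us look at the ring around the attacked carbon before we come to your second question. The optimised structures have C3-C9 at 1.40 Å at the start of the path and a C1-C3 distance of 1.38 Å at the path's start. Next come a C3-C9 distance of 1.42 Å at the transition state and a C1-C3 distance of 1.41 Å in the transition state. Then come a C3-C9 distance of 1.51 Å at the path's product end and a C1-C3 distance of 1.49 Å in the path's last minimum.

That leaves the new bond itself. The product carries it with C3-C4 measuring 1.55 Å in the path's last minimum. The saddle structure, the one you asked about, has C3-C4 at 2.15 Å at the saddle point. The guess of 2.30 Å for C3-C4 turned out 0.15 Å too long. The potential was trained to match ωB97M-V/def2-TZVPD. The energy of the separated reactants was raised by four tenths of a kcal/mol, a correction fitted to DFT on steps of this kind.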